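The reactant `C1CC1[C@H:7]1[CH2:1][O:6]1` is a three-membered cyclic ether whose ring holds O6, the methylene carbon C1 and the carbon C7. C7 carries the hydrogen H7 and a cyclopropyl group; C1 carries two hydrogens of its own and is bonded to O6 and C7. With labels on the reacting atoms the step reads `C1CC1[C@@H:7]1[O:6][CH2:1]1>>C1CC1[C-:7]=[O+:6][CH3:1]`. In the product `[CH3:1][O+:6]=[C-:7]C1CC1` the ether ring is gone. C7-C1 breaks, C7-H7 breaks, and C1-H7 forms, so C1 ends as a methyl group on O6, while C7 keeps only the cyclopropyl group and O6 as neighbours. C7 is drawn with a formal negative charge, O6 with a formal positive charge, and the bond between them is drawn double. The three reacting atoms C7, C1 and H7 make up a ring of three atoms at the transition state.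

A forecaster who saw only these structures read the step as the opening of the ether ring coupled to a shift of H7 between neighbouring carbons, leaving a divalent carbon at C7. Run backwards, the forecaster reasoned, this would be the insertion of such a carbon into a bond between carbon and hydrogen, which should be fast and strongly energy-releasing. The forward step should then be a steep climb, and the transition state was expected to be late and to look like the product. The cyclopropyl group and the oxygen were expected to feed the vacant orbital emerging at C7 and so to ease the climb somewhat. Giving up a carbon-carbon bond and a bond from carbon to hydrogen in the same step should nevertheless cost a great deal, and the barrier was guessed accordingly. For the geometry, the forecaster expected the two ring carbons to have moved a good part of the way toward their separation in the product, where only the oxygen holds them. The migrating hydrogen was expected to sit roughly midway, somewhat closer to its destination, with its old bond to C7 stretched.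

The geometry and its frequencies were obtained with B3LYP-D3(BJ)/def2-SVP in the gas phase, and at this level the path runs in one stage. The reactant minimum has C7-C1 at 1.47 Å at the reactant end of the path and C7-H7 at 1.10 Å. The saddle point shows C1-H7 at 1.28 Å and C7-H7 at 1.39 Å and C7-C1 at 1.83 Å at the transition state. How much bonding remains can be read from the bond orders: the calculation gives a Wiberg bond order (IAO basis) of 0.49 for C7-C1, and for the two bonds to the migrating hydrogen the Wiberg bond order (IAO basis) of C7-H7 at the transition state, 0.40, is smaller than that of C1-H7, 0.49. Expressed as progress, C7-C1 has come 54% of the way from its reactant to its product Wiberg bond order at the transition state, and the three changing bonds give a mean progress of 54% over the three forming and breaking bonds (by Wiberg bond order), with a synchronicity of 0.97 at the transition state. The bond to oxygen has a Wiberg bond order (IAO basis) of 0.95 for C7-O6 at the transition state. The migrating hydrogen carries an IAO charge of 0.18 e on H7, against an IAO charge of 0.12 e on H7 at the reactant end of the path.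

The question of cost comes next. This level of theory gives a barrier of 74.6 kcal/mol in electronic energy above the minimum at the reactant end of the path, and for the whole step a reaction energy of 38.0 kcal/mol in electronic energy.

The guesses can now be taken one at a time. On the energy, the forecast of 68.0 kcal/mol for the barrier in electronic energy came out 6.6 kcal/mol too low. On the old bond of the hydrogen, the blind forecast of 1.35 Å for C7-H7 at the transition state came out 0.04 Å too short, which counts as a hit. On the ring bond, the forecast of 2.15 Å for C7-C1 came out 0.32 Å too long. On the place of the saddle point along the path, the blind forecast that the transition state would be late does not hold: this is a central transition state.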